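Four atoms carry this case, and the structures as drawn say what sits on each. In the ring of `COC(=O)[c:6]1[cH:1][cH:4][cH:9]oc1=O`, C6 bears the methyl ester group and is bonded to the ring carbonyl carbon, while C9 carries a hydrogen and is bonded to the ring oxygen. In `C/[CH:2]=[CH:5]/C(F)(F)F`, C2 bears a methyl group and C5 a trifluoromethyl group. The reaction as drawn is `COC(=O)[c:6]1c(=O)o[cH:9][cH:4][cH:1]1.C/[CH:2]=[CH:5]/C(F)(F)F>>COC(=O)[C@:6]12C(=O)O[C@H:9]([CH:4]=[CH:1]1)[C@@H:2](C)[C@@H:5]2C(F)(F)F`. As drawn, from left to right, this step is a Diels-Alder reaction of a 2-pyrone with an alkene. Two bonds form, C6-C5 and C9-C2. In the same step C5-C2 drops to a single bond, as do C6-C1 and C4-C9, and C1-C4 rises to a double bond.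

How high is the barrier to this step? Is that height one number, and what changes when the kind of energy or the starting point of the count is changed? Throughout, the level is ωB97M-V/def2-TZVP//B3LYP-D3(BJ)/def2-SVP in the gas phase and the energies are given in electronic energy, unless something else is named; a barrier is counted from the separated molecules. The calculation finds a 21.3 kcal/mol barrier in electronic energy above the separated molecules at ωB97M-V/def2-TZVP//B3LYP-D3(BJ)/def2-SVP in the gas phase for this step.

What does each kind of energy make of the same saddle point? The zero-point term comes in next, with a 22.7 kcal/mol barrier in electronic energy with zero-point energy above the separated molecules at ωB97M-V/def2-TZVP//B3LYP-D3(BJ)/def2-SVP in the gas phase. The enthalpy of activation is the heat content of the saddle point minus that of the starting point, with the zero-point and thermal energies of motion included. This step has a 22.0 kcal/mol barrier in enthalpy above the separated molecules at ωB97M-V/def2-TZVP//B3LYP-D3(BJ)/def2-SVP in the gas phase. Free energy comes next, with a 37.6 kcal/mol barrier in free energy (harmonic, 1 atm) above the separated molecules at ωB97M-V/def2-TZVP//B3LYP-D3(BJ)/def2-SVP in the gas phase. A different treatment of the low modes gives a 37.9 kcal/mol barrier in free energy (low modes after Grimme, 1 atm) above the separated molecules at ωB97M-V/def2-TZVP//B3LYP-D3(BJ)/def2-SVP in the gas phase. A change of standard state gives a 35.7 kcal/mol barrier in free energy (harmonic, 1 M) above the separated molecules at ωB97M-V/def2-TZVP//B3LYP-D3(BJ)/def2-SVP in the gas phase, and both changes at once give a 36.0 kcal/mol barrier in free energy (low modes after Grimme, 1 M) above the separated molecules at ωB97M-V/def2-TZVP//B3LYP-D3(BJ)/def2-SVP in the gas phase.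

From where is the barrier counted? So far the zero has been the separated molecules. The two partners also form a complex at the reactant end of the path, and from that minimum the calculation gives a 28.7 kcal/mol barrier in electronic energy above the complex of the two partners at ωB97M-V/def2-TZVP//B3LYP-D3(BJ)/def2-SVP in the gas phase. On this zero the sequence continues with a 29.4 kcal/mol barrier in electronic energy with zero-point energy above the complex of the two partners at ωB97M-V/def2-TZVP//B3LYP-D3(BJ)/def2-SVP in the gas phase and a 28.0 kcal/mol barrier in enthalpy above the complex of the two partners at ωB97M-V/def2-TZVP//B3LYP-D3(BJ)/def2-SVP in the gas phase. Free energy on the same zero comes to a 33.1 kcal/mol barrier in free energy (harmonic, 1 atm) above the complex of the two partners at ωB97M-V/def2-TZVP//B3LYP-D3(BJ)/def2-SVP in the gas phase. How far apart do the two zeros lie? Counted from the complex of the two partners the barrier in electronic energy at B3LYP-D3(BJ)/def2-SVP in the gas phase is 9.9 kcal/mol higher than counted from the separated molecules. Keep basis-set superposition in mind: with a double-zeta basis, partners that sit close use each other's basis functions, so the complex and the saddle point both come out a few kcal/mol too low relative to the separated molecules.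

Where does the step lead? The path shows a reaction energy of -16.8 kcal/mol in electronic energy between the minima at the two ends of the path at B3LYP-D3(BJ)/def2-SVP in the gas phase. The calculation also gives a reaction energy of -23.5 kcal/mol in electronic energy between the minima at the two ends of the path at ωB97M-V/def2-TZVP//B3LYP-D3(BJ)/def2-SVP in the gas phase.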